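`COC(=O)[C:1](C#N)=[N+:6]=[N-:4].FC(F)(F)[N:9]=[CH2:3]`

When people quote "the barrier" of this step, which number do they actually mean?

Begin with the ring of five atoms in which the bonds change, C1, N6, N4, N9 and C3, in the reaction `COC(=O)[C:1](C#N)=[N+:6]=[N-:4].FC(F)(F)[N:9]=[CH2:3]>>COC(=O)[C@@:1]1(C#N)[N:6]=[N:4][N:9](C(F)(F)F)[CH2:3]1`. C1 carries the ester group and the cyano group and is joined to N6, which is joined to N4. N9 carries the trifluoromethyl group and is joined to C3, a methylene end. Two bonds form, C1-C3 and N4-N9. C1-N6 drops to a single bond, and C3-N9 drops to a single bond. As drawn, from left to right, this step is a 1,3-dipolar cycloaddition of a diazo compound to an imine.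

So there is one saddle point between these structures, and your question comes in two parts. How high is it above the two separated molecules? And what happens to that height when we change the kind of energy, or the level of theory?

The setting, unless another is named: electronic energy, ωB97M-V/def2-TZVP//B3LYP-D3(BJ)/def2-SVP, the gas phase, with a barrier measured from the separated molecules. In that setting the saddle point has a barrier of 20.1 kcal/mol at ωB97M-V/def2-TZVP//B3LYP-D3(BJ)/def2-SVP in the gas phase, in electronic energy, above the separated molecules.

Now walk through the kinds of energy one at a time. With zero-point energy, the saddle point has a barrier of 20.9 kcal/mol at ωB97M-V/def2-TZVP//B3LYP-D3(BJ)/def2-SVP in the gas phase, in electronic energy with zero-point energy, above the separated molecules. In enthalpy, the climb comes to a barrier of 20.4 kcal/mol at ωB97M-V/def2-TZVP//B3LYP-D3(BJ)/def2-SVP in the gas phase, in enthalpy, above the separated molecules. The level used for the geometries offers the same comparison for both kinds. At B3LYP-D3(BJ)/def2-SVP in the gas phase, electronic energy with zero-point energy in place of electronic energy moves the barrier, counted from the separated molecules, by 0.8 kcal/mol: the two values count as about the same. At B3LYP-D3(BJ)/def2-SVP in the gas phase, enthalpy in place of electronic energy moves the barrier, counted from the separated molecules, by 0.3 kcal/mol: the two values count as about the same.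

Free energy is the next kind, and here the calculation has a barrier of 33.9 kcal/mol at ωB97M-V/def2-TZVP//B3LYP-D3(BJ)/def2-SVP in the gas phase, in free energy (harmonic, 1 atm), above the separated molecules. At B3LYP-D3(BJ)/def2-SVP in the gas phase, free energy (harmonic, 1 atm) in place of electronic energy raises the barrier, counted from the separated molecules, by 13.8 kcal/mol.

Then come the soft vibrations. The treatment of low modes after Grimme gives each vibration an entropy between that of a harmonic oscillator and that of a free rotor, closer to the rotor the softer the vibration, while zero-point energy and enthalpy stay harmonic. Treated this way, the saddle point has a barrier of 34.9 kcal/mol at ωB97M-V/def2-TZVP//B3LYP-D3(BJ)/def2-SVP in the gas phase, in free energy (low modes after Grimme, 1 atm), above the separated molecules. At B3LYP-D3(BJ)/def2-SVP in the gas phase, free energy (low modes after Grimme, 1 atm) in place of electronic energy raises the barrier, counted from the separated molecules, by 14.8 kcal/mol.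

The standard state is the remaining choice. With harmonic modes, the climb comes to a barrier of 32.0 kcal/mol at ωB97M-V/def2-TZVP//B3LYP-D3(BJ)/def2-SVP in the gas phase, in free energy (harmonic, 1 M), above the separated molecules. At B3LYP-D3(BJ)/def2-SVP in the gas phase, free energy (harmonic, 1 M) in place of electronic energy raises the barrier, counted from the separated molecules, by 11.9 kcal/mol. With the low modes after Grimme, it comes to a barrier of 33.1 kcal/mol at ωB97M-V/def2-TZVP//B3LYP-D3(BJ)/def2-SVP in the gas phase, in free energy (low modes after Grimme, 1 M), above the separated molecules. At B3LYP-D3(BJ)/def2-SVP in the gas phase, free energy (low modes after Grimme, 1 M) in place of electronic energy raises the barrier, counted from the separated molecules, by 13.0 kcal/mol.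

Now keep the structures and change the level instead. Level after level on the same structures (the saddle point and the minima on both sides, from B3LYP-D3(BJ)/def2-SVP), the barrier in electronic energy above the separated molecules in the gas phase reads 16.7 kcal/mol at B3LYP-D3(BJ)/def2-SVP, 14.8 kcal/mol at B3LYP-D3(BJ)/6-31G(d), 21.0 kcal/mol at B3LYP-D3(BJ)/def2-TZVP, 22.5 kcal/mol at M06-2X/def2-TZVP and 20.1 kcal/mol at ωB97M-V/def2-TZVP. Measured against the level of the geometries, the shifts go as follows for the first functional. Going from B3LYP-D3(BJ)/def2-SVP to B3LYP-D3(BJ)/6-31G(d)//B3LYP-D3(BJ)/def2-SVP, in electronic energy in the gas phase, lowers the barrier, counted from the separated molecules, by 1.9 kcal/mol. Going from B3LYP-D3(BJ)/def2-SVP to B3LYP-D3(BJ)/def2-TZVP//B3LYP-D3(BJ)/def2-SVP, in electronic energy in the gas phase, raises the barrier, counted from the separated molecules, by 4.3 kcal/mol. A change of functional is the remaining case. Going from B3LYP-D3(BJ)/def2-SVP to M06-2X/def2-TZVP//B3LYP-D3(BJ)/def2-SVP, in electronic energy in the gas phase, raises the barrier, counted from the separated molecules, by 5.8 kcal/mol.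

Where does the step lead? It ends in the ring `COC(=O)[C@]1(C#N)CN(C(F)(F)F)N=N1`. The path ends with a reaction energy of -2.4 kcal/mol at B3LYP-D3(BJ)/def2-SVP in the gas phase, in electronic energy, between the minima at the two ends of the path. The calculation gives a reaction energy of -7.8 kcal/mol at ωB97M-V/def2-TZVP//B3LYP-D3(BJ)/def2-SVP in the gas phase, in electronic energy, between the minima at the two ends of the path.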